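`CN(C)C(=O)[CH:8]=[N+:2]=[N-:1].COC(=O)[C:9]#[C:4]C(F)(F)F`

How high is the barrier when this diazo amide meets this trifluoromethyl alkyne, and how far does that barrier shift from one setting to another?

Start with the ring of five reacting atoms at the saddle point, C8, N2, N1, C4 and C9, and with the reaction as drawn: `CN(C)C(=O)[CH:8]=[N+:2]=[N-:1].COC(=O)[C:9]#[C:4]C(F)(F)F>>COC(=O)[C:9]1=[C:4](C(F)(F)F)[N:1]=[N:2][C@H:8]1C(=O)N(C)C`.

Look at the left-hand partner, `CN(C)C(=O)[CH:8]=[N+:2]=[N-:1]`. It carries a dimethylamide group on C8, and C8 also bears a hydrogen. From C8 runs a chain of three atoms, C8, N2 and N1, with a double bond between each pair of neighbours, a formal positive charge on the middle atom N2 and a formal negative charge on the terminal atom N1. The right-hand partner, `COC(=O)[C:9]#[C:4]C(F)(F)F`, has a triple bond between C9 and C4, with a methyl ester group on C9 and a trifluoromethyl group on C4.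

Now read the product, `COC(=O)[C:9]1=[C:4](C(F)(F)F)[N:1]=[N:2][C@H:8]1C(=O)N(C)C`. C8 is bonded to C9, and N1 is bonded to C4. The carbon with the amide group therefore stands next to the carbon with the ester group, and the carbon with the trifluoromethyl group stands next to nitrogen. Going round the drawn product, the ring runs C9, C4, N1, N2, C8 and back to C9: five atoms, with one double bond between C9 and C4 and another between N1 and N2. The formal charges are gone, and both nitrogens are neutral. C8 ends as a saturated ring carbon with four different substituents: its hydrogen, the amide group, N2 and C9. The product holds every atom of both partners, and the amide, the ester and the trifluoromethyl group stay as drawn. The whole change is a single step with one saddle point. The number to ask for is the height of that saddle point.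

No structure was relaxed in a solvent: each number there rests on single points at the gas-phase geometries and is set against the gas phase; energies are electronic, at B3LYP-D3(BJ)/def2-SVP, the barrier counted from the complex of the two partners; 0.5 kcal/mol or less counts as about the same.

The calculation finds a barrier of 16.3 kcal/mol in the gas phase.

Acetonitrile lowers the barrier by 1.0 kcal/mol in the conductor-like model and lowers it by 0.9 kcal/mol in SMD.

Toluene lowers the barrier by 0.6 kcal/mol in the conductor-like model and lowers it by 0.2 kcal/mol in SMD: the second counts as about the same as in the gas phase.

Between the two solvents in the conductor-like model the barrier differs by 0.4 kcal/mol, which counts as about the same.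

By charge is meant the IAO charge.

The labelled atoms are C8, N2 and N1 of the diazo chain and C9 and C4 of the alkyne; at them C8-C9 and N1-C4 form as new bonds, C8-N2 drops to a single bond and C9-C4 drops to a double bond.

At the transition state the labelled atoms bear 0.17 e less charge, signs aside, than at the reactant end of the path.

In every 100 steps computed alike whose labelled atoms bear over 0.10 e less charge, signs aside, at the transition state, acetonitrile in the conductor-like model lowers the barrier in 31, raises it in 33 and leaves it about the same in 36: this step belongs to the 31 with the lower barrier; in SMD acetonitrile lowers this step's barrier.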